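In `[H]/N=[CH:3]/[CH3:2].NN(N)[N:7]=[CH2:4]>>N=[C:3]=[CH2:2].NN(N)[NH:7][CH3:4]`, the imine `[H]/N=[CH:3]/[CH3:2]` carries at C3 a hydrogen, H3, and a doubly bonded nitrogen with its own hydrogen, and next to C3 the methyl carbon C2, one of whose three hydrogens is H2, while `[CH2:4]=[N:7]N(N)N` has a methylene end, C4, double-bonded to N7, and N7 is singly bonded to a nitrogen bearing two amino groups. A carbon-hydrogen bond forms, a hydrogen-nitrogen bond forms, two carbon-hydrogen bonds break, a carbon-carbon single bond becomes a double bond and a carbon-nitrogen double bond becomes a single bond: this pattern the step shares with the other members of its class, steps that start from two molecules, all from a public data set, all recomputed alike. The sorting looks at the changing bonds and at which of them share an atom, at nothing beyond in the molecules; the members hold up to 9 non-hydrogen atoms. H3 and H2 stand on neighbouring carbons of the imine, and N7 and C4 are the two ends of one double bond in the other molecule. N7 bears no hydrogen as drawn, and C4 bears two. The C3-H3 bond breaks and the H3-N7 bond forms. In the same step the C2-H2 bond breaks and the H2-C4 bond forms. C2-C3 rises to a double bond and C4-N7 drops to a single bond. At the saddle point the reacting atoms form a ring of six atoms. The ketenimine `[CH2:2]=[C:3]=N` has C3 doubly bonded to both its neighbours and C2 with two hydrogens; `[CH3:4][NH:7]N(N)N` has the former H3 on N7 and C4 as a methyl carbon. Counted from the separated molecules: electronic energies, gas phase, geometries from B3LYP-D3(BJ)/def2-SVP throughout. 58.6 kcal/mol at B3LYP-D3(BJ)/def2-SVP, 67.3 kcal/mol at ωB97M-V/def2-TZVP: this step's barrier moves by +8.7 kcal/mol between the two. That move has a median of +9.5 kcal/mol in its class (54 steps computed alike) and runs from +8.4 kcal/mol to +11.5 kcal/mol in eight of ten: this step lies inside that span. Take the barrier at B3LYP-D3(BJ)/def2-SVP of a next step computed alike and add the median of its class; the barrier at ωB97M-V/def2-TZVP should lie within 2.0 kcal/mol of that: in the class itself that held for eight of ten or more of the steps. This step's own two misses: 8.7 kcal/mol with nothing added, 0.8 kcal/mol with the median added (68.1 kcal/mol against 67.3 kcal/mol); the second is within the allowance. The 54 steps counted include this step.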